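`[H]/N=[C:7](/C)[CH2:1][C:2](=O)[NH2:6]`

How does this one molecule come apart into two, and which bonds change on the way? Begin with the groups as drawn, on and next to the reacting atoms: a methylene carbon, C1, stands between the amide carbon C2 and the imine carbon C7 in `[H]/N=[C:7](/C)[CH2:1][C:2](=O)[NH2:6]>>O=[C:2]=[CH2:1].[H]/N=[C:7](/C)[NH2:6]`. In this step a carbon-nitrogen bond forms, a carbon-carbon bond breaks, a carbon-nitrogen bond breaks and a carbon-carbon single bond becomes a double bond; the steps of its class, steps that start from one molecule, taken from two public data sets and computed anew, all share this pattern of bonds between the same elements. Membership goes by the changing bonds and by which of them share an atom, not by what else the molecule bears; the largest member has 10 non-hydrogen atoms. Now take the reactant piece by piece. C2 bears a carbonyl oxygen and the amino nitrogen N6, and N6 carries two hydrogens. C7 bears a methyl group and an imine nitrogen with one hydrogen on it. C1 carries two hydrogens and links C2 to C7. The chain runs N6, C2, C1, C7, so N6 and C7 stand three bonds apart. In this step the nitrogen N6 changes partners: C7-N6 forms and C2-N6 breaks. C1-C7 breaks in the same step, and C1-C2 rises to a double bond. At the saddle point the reacting atoms C1, C2, N6 and C7 form a ring of four atoms. The products are two separate molecules: ketene, where C2 now bears only its oxygen and the double bond to C1, and acetamidine, where C7 now bears the amino nitrogen N6 in place of C1. Measured from the minimum at the reactant end of the path, the two barriers share one level, B3LYP-D3(BJ)/def2-SVP in the gas phase, which also gave geometries and harmonic frequencies; in this class one molecule passes through the saddle point. The energy that vibrations keep at absolute zero, the zero-point energy, differs between starting point and saddle point: that difference is added to the electronic barrier. A correction of -2.4 kcal/mol leads from this step's barrier of 75.2 kcal/mol in electronic energy to 72.8 kcal/mol with zero-point energy. 387 steps of the class are counted: their median correction is -2.6 kcal/mol, and four of five run from -3.4 kcal/mol to -1.6 kcal/mol; this step's correction lies inside that range. The rule to carry over: electronic barrier less 2.6 kcal/mol gives the barrier with zero-point energy, within 1.0 kcal/mol for at least four in five counted steps. Here: 72.6 kcal/mol with the median correction, 72.8 kcal/mol by the calculation: 0.2 kcal/mol apart, inside the margin.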